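On the azide `Fc1c(F)c(F)c([N:4]=[N+:3]=[N-:1])c(F)c1F` a pentafluorophenyl ring sits directly on N4, at one end of the azide chain. Two of its five fluorines stand on the ring carbons next to the one that bears N4. The alkene `C[C:2](CC#N)=[CH2:6]` has a methyl group and a cyanomethyl group on C2, while C6 is a bare methylene end. Two new bonds form, N4-C2 and N1-C6, and the C2-C6 and N3-N4 double bonds drop to single bonds. A five-membered ring closes: `C[C@:2]1(CC#N)[N:4](c2c(F)c(F)c(F)c(F)c2F)[N:3]=[N:1][CH2:6]1`.

The second azide, `N#Cc1ccc([N:4]=[N+:3]=[N-:1])cc1`, carries a 4-cyanophenyl ring on N4 in the same place, with the cyano group opposite N4 across the ring. The alkene stays the same, so the one change sits on an atom that gains a bond.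

The forecaster reasoned that this alkene would be close to electron-neutral. It reasoned that a more electron-poor azide should then have a lower barrier. The forecaster judged that the five fluorines would pull on the ring harder than one para cyano group. The forecaster argued that the ortho fluorines would push the azide out of conjugation with the ring, and that less conjugation would be lost on bending into the cycloaddition geometry. The forecaster expected some cost from the ortho fluorines near the methyl and cyanomethyl groups on C2. The forecaster expected the first two effects to outweigh that cost and give the pentafluorophenyl member the lower barrier. It guessed the size of the gap as well.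

The level is ωB97M-V/def2-TZVP//B3LYP-D3(BJ)/def2-SVP in the gas phase, the energies are given in electronic energy and a barrier is counted from the separated molecules, unless something else is named. On the order of the two barriers, the blind forecast that the pentafluorophenyl member would have the lower barrier holds: the barrier in electronic energy above the separated molecules at ωB97M-V/def2-TZVP//B3LYP-D3(BJ)/def2-SVP in the gas phase for the pentafluorophenyl member, 16.9 kcal/mol, is lower than that for the 4-cyanophenyl member, 19.0 kcal/mol. The blind forecast of 1.5 kcal/mol for the gap by which the pentafluorophenyl member would lie below the other, both barriers taken in electronic energy above the separated molecules at ωB97M-V/def2-TZVP//B3LYP-D3(BJ)/def2-SVP in the gas phase, came out 0.6 kcal/mol too small, which counts as a hit. With the group on N4 changed, the barrier in electronic energy above the separated molecules at ωB97M-V/def2-TZVP//B3LYP-D3(BJ)/def2-SVP in the gas phase of the pentafluorophenyl member lies 2.1 kcal/mol below that of the 4-cyanophenyl member.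

Now the transition state, bond by bond. The changed group sits on N4. The bond to ask about next is N4-C2, with N1-C6 beside it. Starting from the fluorinated azide, N1-C6 at the transition state of the pentafluorophenyl member, 2.02 Å, is shorter than N4-C2, 2.22 Å. On the other azide, N4-C2 at the transition state of the 4-cyanophenyl member, 2.22 Å, is longer than N1-C6, 2.04 Å.

Bond orders are Wiberg bond orders in the IAO basis, at B3LYP-D3(BJ)/def2-SVP. Set side by side, the two members are about the same in the N4-C2 distance, the N1-C6 distance, the share of its change in bond order that N4-C2 has made and the share of its change in bond order that N1-C6 has made, all at the transition state. In the calculation, the transition state is early in both members.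

The step ends at the ring, `C[C@@]1(CC#N)CN=NN1c1c(F)c(F)c(F)c(F)c1F` on one side and `C[C@@]1(CC#N)CN=NN1c1ccc(C#N)cc1` on the other. At that end of the path, the reaction energy in electronic energy between the separate, relaxed molecules of the two sides at ωB97M-V/def2-TZVP//B3LYP-D3(BJ)/def2-SVP in the gas phase for the pentafluorophenyl member, -32.0 kcal/mol, is lower than that for the 4-cyanophenyl member, -28.3 kcal/mol.

Last, the pair of barriers once more: the barrier in electronic energy above the separated molecules at B3LYP-D3(BJ)/def2-SVP in the gas phase for the pentafluorophenyl member, 9.9 kcal/mol, is lower than that for the 4-cyanophenyl member, 12.3 kcal/mol.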